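Take the drawing and read the groups off it: `CO[Si:9]C.CC(C)[SiH3:8]>>CO[Si@H:9](C)[SiH2:8]C(C)C`. Start with Si9 on the left. It carries a methoxy group and a methyl group, and those are its only two neighbours. And Si8? It bears an isopropyl group and three hydrogens, and one of these hydrogens is H8.

The step drawn here, read from left to right, is an insertion of a silylene into the Si-H bond of a hydrosilane.

Which bonds change? Si9-Si8 forms, Si9-H8 forms and Si8-H8 breaks. On the right, then, Si9 has four neighbours: the methoxy oxygen, the methyl carbon, Si8 and the former H8. Si8 keeps its isopropyl group and two hydrogens.

You have one set of geometries here. The saddle point and the minima on both sides were optimised at B3LYP-D3(BJ)/def2-SVP, and every other level is a single point on those geometries. So two questions are open for you. How high is the barrier at each level? And how far apart do those numbers lie?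

The setting, unless another is named: electronic energy, B3LYP-D3(BJ)/def2-SVP, the gas phase, with a barrier measured from the separated molecules.

The geometry's own level gives an 8.8 kcal/mol barrier in electronic energy above the separated molecules at B3LYP-D3(BJ)/def2-SVP in the gas phase. Now take the same functional with another basis set: what comes out? On those geometries you get a 9.8 kcal/mol barrier in electronic energy above the separated molecules at B3LYP-D3(BJ)/6-31G(d)//B3LYP-D3(BJ)/def2-SVP in the gas phase. And with another functional and another basis set? On the same geometries you get a 1.8 kcal/mol barrier in electronic energy above the separated molecules at PBE0-D3(BJ)/def2-TZVP//B3LYP-D3(BJ)/def2-SVP in the gas phase. What do you read from the complex of the two partners? The calculation has a 5.4 kcal/mol barrier in electronic energy above the complex of the two partners at PBE0-D3(BJ)/def2-TZVP//B3LYP-D3(BJ)/def2-SVP in the gas phase.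

Now look at the whole step, from the two molecules on the left to the single molecule on the right. What separates the two sides? The geometry's own level gives a -40.2 kcal/mol reaction energy in electronic energy between the separate, relaxed molecules of the two sides at B3LYP-D3(BJ)/def2-SVP in the gas phase. With the other basis set, on those geometries, you get a -40.5 kcal/mol reaction energy in electronic energy between the separate, relaxed molecules of the two sides at B3LYP-D3(BJ)/6-31G(d)//B3LYP-D3(BJ)/def2-SVP in the gas phase. With the other functional and basis set, on the same geometries, you get a -44.8 kcal/mol reaction energy in electronic energy between the separate, relaxed molecules of the two sides at PBE0-D3(BJ)/def2-TZVP//B3LYP-D3(BJ)/def2-SVP in the gas phase.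

Return to the barrier and set the numbers side by side. With B3LYP-D3(BJ)/def2-SVP as the reference, PBE0-D3(BJ)/def2-TZVP//B3LYP-D3(BJ)/def2-SVP gives a barrier, counted from the separated molecules, that is 7.0 kcal/mol lower, in electronic energy in the gas phase.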